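How far does the barrier of this ring closure move when the dimethylcarbamoyl group on the aldehyde is swapped for a 3-furyl group?

That swap is the single change between the two structures. The dimethylcarbamoyl member is drawn as `Br/[CH:1]=[CH:9]/[CH:3]=[CH2:2].CN(C)C(=O)C[CH:6]=[O:5]>>CN(C)C(=O)C[C@H:6]1[C@@H:1](Br)[CH:9]=[CH:3][CH2:2][O:5]1`, and the 3-furyl member carries the aldehyde `c1cc(C[CH:6]=[O:5])co1` in place of `CN(C)C(=O)C[CH:6]=[O:5]`. The diene `Br/[CH:1]=[CH:9]/[CH:3]=[CH2:2]` is the same in both. Start with what the drawing tells you. C1, the carbon bearing the bromine, bonds to the aldehyde carbon C6, and the methylene end C2 bonds to the aldehyde oxygen O5. Two bonds form, and a ring of six atoms closes. Along the way C6-O5, C1-C9 and C2-C3 each drop to a single bond and C9-C3 rises to a double bond.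

Now find the group. It stands on the methylene carbon attached to C6, so it sits one atom away from the reacting atoms and gains no bond itself. Does a change in that position reach the barrier? Does it reach C1-C6, the new bond at C6, and then C2-O5, the new bond at the oxygen of the same carbonyl?

Take the energies next. For all of them, the level is ωB97M-V/def2-TZVP//B3LYP-D3(BJ)/def2-SVP in the gas phase, the energies are given in electronic energy and a barrier is counted from the separated molecules, unless something else is named. The members are compared by their endo transition states, and the exo ones are left out. The calculation gives a barrier of 25.1 kcal/mol in electronic energy above the separated molecules at ωB97M-V/def2-TZVP//B3LYP-D3(BJ)/def2-SVP in the gas phase for the dimethylcarbamoyl member. Beside it stands a barrier of 24.1 kcal/mol in electronic energy above the separated molecules at ωB97M-V/def2-TZVP//B3LYP-D3(BJ)/def2-SVP in the gas phase for the 3-furyl member. Set side by side, the barrier in electronic energy above the separated molecules at ωB97M-V/def2-TZVP//B3LYP-D3(BJ)/def2-SVP in the gas phase of the 3-furyl member lies 1.1 kcal/mol below that of the dimethylcarbamoyl member.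

Then look inside each transition state, one new bond and then the other. Here, bond orders are Wiberg bond orders in the IAO basis, at B3LYP-D3(BJ)/def2-SVP. For C1-C6 and then C2-O5, the two members are about the same in the C1-C6 distance, the C2-O5 distance, the share of its change in bond order that C1-C6 has made and the share of its change in bond order that C2-O5 has made, all at the transition state. As for the position along the path, the transition state is central in both members.

Where does the step end? At the product side, the reaction energy in electronic energy between the separate, relaxed molecules of the two sides at ωB97M-V/def2-TZVP//B3LYP-D3(BJ)/def2-SVP in the gas phase for the dimethylcarbamoyl member, -31.7 kcal/mol, is lower than that for the 3-furyl member, -30.4 kcal/mol.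

There is one pair of barriers left to read. The barrier in electronic energy above the separated molecules at B3LYP-D3(BJ)/def2-SVP in the gas phase for the 3-furyl member, 18.0 kcal/mol, is lower than that for the dimethylcarbamoyl member, 19.5 kcal/mol.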